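We begin at the board with the bonds in play, and we write out the whole step: `C[C:3]([C@@H]1C[C@H]2C[C@@H]1C[C@@H]2N=C=S)=[O:5].[RuH:1]<-1<-2<-3<-4<-56(<-[NH:6](CC[O]6)C)<-[cH]6[cH]5[cH]1[cH]2[cH]4[cH]36>>C[C@H:3]([C@@H]1C[C@H]2C[C@@H]1C[C@@H]2N=C=S)[OH:5].[Ru:1]<-1<-2<-3<-4<-56(<-[cH]7[cH]5[cH]4[cH]1[cH]3[cH]27)[N:6](CC[O]6)C`

By the drawing, C3-H1 and O5-H6 form while Ru1-H1 and N6-H6 break. The origin of both energies and geometries is OrbMol v2 (a neural network potential). At the start Ru1 bears benzene and an amino alkoxide. What happens here is the reduction of a carbonyl group by a ruthenium hydride and the amine bound beside it. On the metal we mark H1, on the bound amine N6 we mark H6, and we give the ketone C3-O5 its methyl group and its norbornane cage with an isothiocyanate on the cage. This is a single step of the cycle, from a complex treated as already formed. At the start and at the end the two molecules make up a single complex.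

The forecaster was given the drawing, the kind of step, the method and a note on the starting form, but no number. The forecaster took the benzene ring as a spectator that kept Ru1 electron-rich and made H1 hydridic, and it judged that the alkoxide oxygen pushed the same way. It reasoned that the carbonyl could settle across H1 and H6 in a ring-like arrangement without first bonding to the metal. It expected one concerted but asynchronous step, in which H1 moved to C3 first while H6 stayed largely on N6, hydrogen bonded to O5, and then slid across as charge built on O5. It judged the ketone, flanked by methyl and the bicyclic group, less electrophilic and more hindered than a simple aldehyde, and it reasoned that this raised the barrier and made the saddle somewhat later. It allowed the distant isothiocyanate only a weak inductive pull. For the energy balance, it reasoned that pi donation from the amido N6 compensated the unsaturated metal and that the alcohol could hydrogen bond to that nitrogen, and it expected near thermoneutrality, slightly uphill. It also expected a modest barrier from a hydrogen-bonded start, with C3-H1 still long at the saddle and Ru1-H1 only modestly stretched.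

Now we turn to the calculation. How far has H1 travelled? At the transition state the hydride lies nearer to carbon than to the metal but still bridges both, and the proton is on the move. C3-H1 stands at 1.21 Å at the top of the barrier, while Ru1-H1 reads 1.97 Å at the top of the barrier. N6-H6 measures 1.16 Å at the top of the barrier, and at the top of the barrier O5-H6 is 1.35 Å. O5-C3 reads 1.34 Å at the top of the barrier. The angle Ru1-H1-C3 measures 148° at the top of the barrier, and the angle N6-H6-O5 is 171° at the top of the barrier. Bond lengths at the start and the end are left out, as too few were checked. OrbMol v2 aims to copy ωB97M-V/def2-TZVPD; a small network taught at that level on like steps corrected the electronic energies. Electronic energies include no zero-point energy, and a hydrogen moves in this step. The zero is the starting minimum, in gas-phase electronic energy. We write down a 13.9 kcal/mol barrier. One arrangement and conformer of the partners was followed, and a lower one may exist. Counted from the start, the final form is 1.3 kcal/mol higher, and that leaves 12.6 kcal/mol for the reverse step. A stop on the way, at an ion pair in which only the hydride has moved, is not ruled out by this method, and it would mean a second saddle point.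

We now set the forecast beside the board. The guess for the barrier, 8.0 kcal/mol, came out 5.9 kcal/mol too low. The guess of 1.0 kcal/mol for the end minus the start turned out 0.3 kcal/mol too low. The forecast of 1.55 Å for C3-H1 in the transition structure lay 0.34 Å too long. For Ru1-H1 in the transition state the forecast was 1.75 Å, 0.22 Å too short.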